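What happens to the bonds of the mixed acetal in the step `C[O:3][C@@H:9](C)[O:7][CH:6](C)C>>C[CH:9]=[O:7].C[O:3][CH:6](C)C`, and how large is the barrier of that step? C9 is the acetal carbon: it bears a hydrogen, a methyl group and the two oxygens O3 and O7, and it is drawn as a stereocentre. O3 carries a methyl group on its other side. O7 links C9 to C6, and C6 is the central carbon of an isopropyl group, with one hydrogen and two methyl groups on it. A class here gathers steps in which the same bonds change; in this step a carbon-oxygen bond forms, two carbon-oxygen bonds break and a carbon-oxygen single bond becomes a double bond; its fellow members are steps that start from one molecule, from two public data sets, recomputed here. Membership goes by the changing bonds and by which of them share an atom, not by what else the molecule bears; the largest member has 10 non-hydrogen atoms. The four bonds that change all lie among the atoms O3, C9, O7 and C6. C6-O7 breaks and C6-O3 forms. C9-O3 breaks and C9-O7 rises to a double bond. At the saddle point these reacting atoms form a ring of four atoms. Two molecules come out of the step. One is acetaldehyde, `C[CH:9]=[O:7]`, with the new double bond C9-O7, in which C9 is a carbonyl carbon and O7 bears C9 alone. The other is isopropyl methyl ether, `C[O:3][CH:6](C)C`, with the new bond C6-O3, in which O3 bears the methyl group and the isopropyl carbon C6. Both barriers count from the minimum at the reactant end of the path, at B3LYP-D3(BJ)/def2-SVP, with geometries and harmonic frequencies of that level, as an ideal gas at 298.15 K and 1 atm; in this class one molecule passes through the saddle point. The Gibbs free energy of activation is the electronic barrier plus the changes in zero-point energy and thermal enthalpy, plus the entropy term, which is minus the temperature times the change in entropy. In free energy the barrier of this step reads 66.9 kcal/mol, in electronic energy 69.5 kcal/mol: they differ by the correction, -2.6 kcal/mol. -2.1 kcal/mol is the median correction over 110 of the class's steps, and -3.4 kcal/mol to -0.9 kcal/mol holds four in five of them; the step told here lies inside that range. Taking 2.1 kcal/mol off the electronic barrier of each of these steps gave the one in free energy to within 1.3 kcal/mol in at least four cases in five: the margin to keep. Tried on this step: 69.5 kcal/mol with 2.1 kcal/mol taken off comes to 67.4 kcal/mol; the calculation gives 66.9 kcal/mol: 0.5 kcal/mol off, inside the margin.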